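`c1coc([C@@:5]23[CH:10]=[CH:7][C@@H:1]([CH:11]=[CH:4]2)[CH2:6][CH2:2]3)c1>>c1coc(-[c:5]2[cH:10][cH:7][cH:1][cH:11][cH:4]2)c1.[CH2:6]=[CH2:2]`

`Fc1ccccc1[C@:5]12[CH:10]=[CH:7][C@H:1]([CH:11]=[CH:4]1)[CH2:6][CH2:2]2>>Fc1ccccc1-[c:5]1[cH:10][cH:7][cH:1][cH:11][cH:4]1.[CH2:6]=[CH2:2]`

As drawn, from left to right, either reaction is a retro-Diels-Alder loss of an alkene from a bicyclooctadiene to an arene.

The two structures differ in one group, the one on C5: in the 2-furyl member it is a furan ring bonded through the carbon next to its oxygen, and in the 2-fluorophenyl member it is a benzene ring with fluorine on the carbon next to the point of attachment. The rest of the two reactants is identical. Each skeleton has two bridgehead carbons, C5 and C1, and C1 carries a hydrogen. Three two-carbon bridges link them. One is C10 and C7, double-bonded to each other, with C10 on C5 and C7 on C1. Another is C4 and C11, also double-bonded to each other, with C4 on C5 and C11 on C1. The third is the saturated pair C2 and C6, with C2 on C5 and C6 on C1. In both reactions two bonds break, C5-C2 and C1-C6, and no new bond forms between separate atoms. C6-C2 rises to a double bond, and this pair of carbons leaves as ethene. The ring of C5, C10, C7, C1, C11 and C4 stays intact and becomes a benzene ring. The changed group sits directly on C5, an atom of the breaking bond C5-C2. Besides ethene, the 2-furyl member gives a furan ring joined to this new benzene ring through C5. The 2-fluorophenyl member gives two benzene rings joined through C5, with fluorine on the carbon next to the link in one of them.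

Both kinds of energy are computed on one set of geometries, optimised at B3LYP-D3(BJ)/def2-SVP, with the harmonic frequencies from there; a barrier means, for both members, the height above the reactant at its lowest located minimum; the numbers compared are barriers at B3LYP-D3(BJ)/def2-SVP in the gas phase; at 1.0 kcal/mol or less a gap counts as too close to call; for the free energies every molecule counts as an ideal gas at 1 atm and 298.15 K.

In electronic energy one finds a barrier of 24.7 kcal/mol for the 2-furyl member and of 26.2 kcal/mol for the 2-fluorophenyl member, a gap of 1.5 kcal/mol with the 2-furyl member as the lower.

In free energy the calculation gives 22.0 kcal/mol for the 2-furyl member and 23.5 kcal/mol for the 2-fluorophenyl member; the gap is 1.5 kcal/mol, and the lower barrier is the 2-furyl member's.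

With the change of the kind of energy the 2-furyl member's barrier moves by -2.7 kcal/mol and the 2-fluorophenyl member's by -2.7 kcal/mol: taken as the 2-fluorophenyl member's barrier less the 2-furyl member's, the gap is +1.5 kcal/mol before the change and after, the same to the tenth.

Among 130 counted pairs that 110 reactions of the class form, the median size of a barrier's move is 2.9 kcal/mol, that of a gap's move 0.2 kcal/mol; 0.6 kcal/mol or less is the move of eight gaps in ten; taken over the 61 pairs whose gap is called in electronic energy: the same order in free energy in 60, the other order in none, too close to call in 1; this pair is one of those counted.

Should a further pair of this class come up, the gap in electronic energy carries over to free energy as it is, within 0.6 kcal/mol in eight cases of ten; against a gap's 0.2 kcal/mol, a barrier's own median move is 2.9 kcal/mol: twice as much or more; these numbers are on the change of the kind of energy alone, not on how true the harmonic treatment is.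

For this pair the gap's move is 0.0 kcal/mol: within the 0.6 kcal/mol that covers eight cases of ten; the 2-furyl member has the lower barrier in electronic energy and in free energy alike: the order holds.

How often such an estimate holds was counted on some computed cases of the class; for further cases it may hold less often.

On the same geometries the more reliable ωB97M-V/def2-TZVP gives electronic barriers of 32.6 kcal/mol for the 2-furyl member and 34.1 kcal/mol for the 2-fluorophenyl member.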